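The three-atom chain of `C[N+:4](=[CH2:6])[N-:7]C(=O)C(F)(F)F` runs from an unsubstituted methylene carbon, C6, through N4, which bears a methyl group, to N7, which bears a trifluoroacetyl group. N4 carries the formal positive charge and N7 the formal negative charge. The alkyne `CO[C:2]#[C:8]C` has a methoxy group on C2 and a methyl group on C8. Each end of the chain can meet either end of the triple bond, and that choice is the fork. One route is the methoxy-bearing carbon at nitrogen path, `C[N+:4](=[CH2:6])[N-:7]C(=O)C(F)(F)F.CO[C:2]#[C:8]C>>CO[C:2]1=[C:8](C)[CH2:6][N:4](C)[N:7]1C(=O)C(F)(F)F`, in which C6-C8 and N7-C2 form. In its product C2, with the methoxy group, is bonded to N7, and C8, with the methyl group, is bonded to C6. The other route is the methoxy-bearing carbon at carbon path, `C[N+:4](=[CH2:6])[N-:7]C(=O)C(F)(F)F.CO[C:2]#[C:8]C>>CO[C:2]1=[C:8](C)[N:7](C(=O)C(F)(F)F)[N:4](C)[CH2:6]1`, in which C6-C2 and N7-C8 form. Here C2 is bonded to C6, and C8 is bonded to N7. The drawn products are `CO[C:2]1=[C:8](C)[CH2:6][N:4](C)[N:7]1C(=O)C(F)(F)F` and `CO[C:2]1=[C:8](C)[N:7](C(=O)C(F)(F)F)[N:4](C)[CH2:6]1`, each with a five-membered ring. On both routes C6-N4 drops to a single bond, and the triple bond of the alkyne is drawn double in the ring.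

The forecaster reasoned that the trifluoroacetyl group would pull electron density out of N7. It reasoned that C6 would then be the electrophilic end of the chain. The forecaster thought that the oxygen lone pair of the methoxy group would push density onto C8 and leave C2 as the positive carbon. The forecaster expected that the best overlap would join C8 to C6 and C2 to N7. The forecaster argued that the opposite pairing would set the charges the wrong way round and raise the barrier. The forecaster expected that the methoxy-bearing carbon at nitrogen path would have the lower barrier and guessed a figure for the gap.

Here the level is ωB97M-V/def2-TZVP//B3LYP-D3(BJ)/def2-SVP in the gas phase, energies are told in electronic energy and a barrier is measured from the separated molecules, save where something else is named. On the order of the two barriers, the blind forecast that the methoxy-bearing carbon at nitrogen path would have the lower barrier holds: the barrier in electronic energy above the separated molecules at ωB97M-V/def2-TZVP//B3LYP-D3(BJ)/def2-SVP in the gas phase on the methoxy-bearing carbon at nitrogen path, 7.7 kcal/mol, is lower than that on the methoxy-bearing carbon at carbon path, 10.9 kcal/mol. The blind forecast of 3.0 kcal/mol for the gap by which the methoxy-bearing carbon at nitrogen path would lie below the other, both barriers taken in electronic energy above the separated molecules at ωB97M-V/def2-TZVP//B3LYP-D3(BJ)/def2-SVP in the gas phase, came out 0.2 kcal/mol too small, which counts as a hit. In the calculation, the barrier in electronic energy above the separated molecules at ωB97M-V/def2-TZVP//B3LYP-D3(BJ)/def2-SVP in the gas phase of the methoxy-bearing carbon at nitrogen path lies 3.2 kcal/mol below that of the methoxy-bearing carbon at carbon path. The methoxy-bearing carbon at nitrogen path is favoured over the methoxy-bearing carbon at carbon path, of the paths computed.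

The next question is what sets the two transition states apart. Bond orders are Wiberg bond orders in the IAO basis and charges are IAO charges, at B3LYP-D3(BJ)/def2-SVP. The lengths of the forming bonds come into view one route at a time. The optimised saddle point of one route shows lengths of 2.02 Å for C6-C8 and 2.83 Å for N7-C2 at the transition state of the methoxy-bearing carbon at nitrogen path. At the transition state of the methoxy-bearing carbon at nitrogen path, C6-C8 is further along than N7-C2. The saddle point of the other route shows lengths of 2.05 Å for C6-C2 and 2.69 Å for N7-C8 at the transition state of the methoxy-bearing carbon at carbon path. C6-C2 is further along than N7-C8 at the transition state of the methoxy-bearing carbon at carbon path. For the position along the path, the transition state is early in both paths.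

A second pair of barrier values comes from the method that supplied the geometries: the barrier in electronic energy above the separated molecules at B3LYP-D3(BJ)/def2-SVP in the gas phase on the methoxy-bearing carbon at nitrogen path, 1.9 kcal/mol, is lower than that on the methoxy-bearing carbon at carbon path, 5.2 kcal/mol. Beyond the saddle points stand the products, and the reaction energy in electronic energy between the separate, relaxed molecules of the two sides at ωB97M-V/def2-TZVP//B3LYP-D3(BJ)/def2-SVP in the gas phase on the methoxy-bearing carbon at carbon path, -64.5 kcal/mol, is higher than that on the methoxy-bearing carbon at nitrogen path, -66.0 kcal/mol.

The charges give a further view of the two saddle points. On the alkyne carbons, the saddle point of one route has a charge of -0.14 e on C8 at the transition state of the methoxy-bearing carbon at nitrogen path and a charge of 0.20 e on C2. The saddle point of the other route has a charge of 0.09 e on C2 at the transition state of the methoxy-bearing carbon at carbon path and a charge of -0.08 e on C8. The methylene end of the chain offers a contrast of its own: the charge on C6 at the transition state of the methoxy-bearing carbon at carbon path, -0.15 e, is more negative than that at the transition state of the methoxy-bearing carbon at nitrogen path, -0.12 e. At the nitrogen end of the chain, the charge on N7 at the transition state of the methoxy-bearing carbon at carbon path, -0.34 e, is more positive than that at the transition state of the methoxy-bearing carbon at nitrogen path, -0.39 e. Does the charge on N7 at the transition state go along with the barrier? In this pair the lower barrier in electronic energy above the separated molecules at ωB97M-V/def2-TZVP//B3LYP-D3(BJ)/def2-SVP in the gas phase goes with the more negative charge on N7 at the transition state.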